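Which bonds have to be made and broken when this ring gives up dihydrogen: `C[C:8]1=[C:9](c2ccc(C#N)cc2)[CH2:6][CH:2]=[CH:1][CH2:4]1>>C[c:8]1[c:9](-c2ccc(C#N)cc2)[cH:6][cH:2][cH:1][cH:4]1.[H][H]`?

As drawn, from left to right, this step is a loss of dihydrogen from a cyclohexa-1,4-diene to an arene.

Let us name those bonds, and then place them on the ring. One bond forms, H6-H4, and it joins two hydrogens that start on different carbons. Two bonds break, H6-C6 and C4-H4.

Now the reactant. It is a six-membered carbon ring, and going round it you meet C8, C9, C6, C2, C1 and C4. Its two double bonds are C9-C8 and C1-C2. The two remaining ring carbons, C6 and C4, are saturated and each bears two hydrogens: H6 and an unlabelled one on C6, H4 and an unlabelled one on C4. These two carbons lie opposite each other, with two ring atoms between them on either side. Both hydrogens of the new molecule therefore come from across the ring.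

The substituents stand on one of the double bonds. C8 bears a methyl group, and C9 bears a phenyl ring with a cyano group para to the ring link. C2 and C1 bear one hydrogen each. Neither the methyl group nor the cyanophenyl ring has a bond on the list of changes.

The ring bonds at the two saturated carbons are drawn single in the reactant: C6-C9, C6-C2, C8-C4 and C4-C1. Each gains double-bond character. C9-C8 and C1-C2 drop from double bonds to ring bonds of the arene.

The new ring is that arene, in which C6 and C4 now bear one hydrogen each, and its methyl group and cyanophenyl ring sit on neighbouring carbons. The other product is dihydrogen, H6-H4.

B3LYP-D3(BJ)/def2-SVP, gas phase, for energies, geometries and harmonic frequencies alike; in this class one molecule passes through the saddle point, and both barriers count from the reactant at its lowest located minimum.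

Zero-point energy is what a molecule's vibrations keep at absolute zero; a barrier takes in its change from starting point to saddle point.

The barrier goes from 45.6 kcal/mol in electronic energy to 41.2 kcal/mol with zero-point energy: by -4.4 kcal/mol.

74 reactions counted for the class: a median correction of -4.6 kcal/mol, four in five between -5.0 kcal/mol and -4.4 kcal/mol.

Taking 4.6 kcal/mol off the electronic barrier of each of these reactions gave the one with zero-point energy to within 0.4 kcal/mol in at least four cases in five: the margin to keep.

Here: 45.6 kcal/mol less 4.6 kcal/mol leaves 41.0 kcal/mol, against 41.2 kcal/mol computed: 0.2 kcal/mol apart, inside the margin.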